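`C=C/[CH:8]=[N+:2](/C)[O-:4].c1coc(C[C:7]#[CH:3])n1>>C=C[C@@H:8]1[N:2](C)[O:4][CH:3]=[C:7]1Cc1ncco1`

`C=C/[CH:8]=[N+:2](/C)[O-:4].FC[C:7]#[CH:3]>>C=C[C@@H:8]1[N:2](C)[O:4][CH:3]=[C:7]1CF`

The two reactions drawn here belong to one class: read from left to right, each is a 1,3-dipolar cycloaddition of a nitrone to an alkyne.

The single change between the two structures is the group on the methylene carbon of the alkyne: the oxazol-2-yl member has an oxazol-2-yl ring there, a five-membered ring of three carbons, one nitrogen and one oxygen, bonded through the carbon that lies between its two heteroatoms; the fluoro member has a fluorine atom there. The methylene carbon is bonded to C7, an atom that gains a bond, and the changed group stands on that methylene carbon, one carbon removed from C7. The nitrone is the same in both members: C8 is doubly bonded to N2 and bears a vinyl group, while N2 bears a methyl group, a formal positive charge and O4, which holds a formal negative charge. Each alkyne is terminal, with a hydrogen on C3 and a triple bond C7-C3. Two bonds form, C8-C7 and O4-C3, and none is drawn as breaking. C8-N2 drops to a single bond and C7-C3 drops to a double bond. Each product is a neutral five-membered ring running N2, O4, C3, C7, C8, with the methyl group on N2, the vinyl group on C8, which is now a stereocentre, and the methylene carbon with its changed group on C7.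

Either member's barrier starts from the separated molecules; at 1.0 kcal/mol or less a gap counts as too close to call; the barriers are given at B3LYP-D3(BJ)/def2-SVP, in the gas phase, all of them; both kinds of energy are computed on one set of geometries, optimised at B3LYP-D3(BJ)/def2-SVP, with the harmonic frequencies from there; 298.15 K and 1 atm, ideal gas, are the conditions of the free energies; from two separated molecules a barrier in free energy also counts the free motion that is lost when the two move as one at the saddle point, which the electronic energy leaves out. The oxazol-2-yl member comes to a barrier of 7.7 kcal/mol in electronic energy, the fluoro member to one of 6.9 kcal/mol, a gap of 0.8 kcal/mol: too close to call. The barriers in free energy are 21.9 kcal/mol for the oxazol-2-yl member and 20.7 kcal/mol for the fluoro member: the two lie 1.2 kcal/mol apart, and the fluoro member has the lower barrier. The change from electronic energy to free energy moves the oxazol-2-yl member's barrier by +14.2 kcal/mol and the fluoro member's by +13.8 kcal/mol; the gap between the two, counted as the fluoro member's barrier less the oxazol-2-yl member's, changes from -0.8 kcal/mol to -1.2 kcal/mol, by 0.4 kcal/mol. Among 332 counted pairs that 337 reactions of the class form, 13.5 kcal/mol is the median size of a barrier's move and 0.4 kcal/mol that of a gap's; eight of ten gaps move by 0.9 kcal/mol or less; among the 222 pairs with a called gap in electronic energy the order is the same in free energy for 196, the other way round for none and too close to call for 26; the count takes in this pair too. If a further pair of this class is in question, the gap in electronic energy carries over to free energy as it is, within 0.9 kcal/mol in eight cases of ten; against a gap's 0.4 kcal/mol, a barrier's own median move is 13.5 kcal/mol: twice as much or more; what is counted is what the change of the kind of energy does to a pair's gap, not the error of the harmonic treatment. With 0.4 kcal/mol, the move of this pair's gap lies within the allowance of 0.9 kcal/mol; in electronic energy the two are too close to call; in free energy the fluoro member has the lower barrier.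

How often such an estimate holds was counted on some computed cases of the class; for further cases it may hold less often.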